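On seeing `C[CH:3](C)[CH:7](N)[CH:9]=O`, the forecaster thought of a fragmentation that passes a hydrogen across a small ring. The drawn structures show what has to happen. H3 sits on C3, which also carries two methyl groups. C7 bears the amino group and is joined to the aldehyde carbon C9. In the products `C[C:3](C)=[CH:7]N` and `O=[CH2:9]`, the former H3 is found on C9. So C3-H3 breaks, C9-H3 forms and C7-C9 breaks, and the reacting atoms form a ring of four atoms at the transition state.

How high would the barrier be? The forecaster reasoned that a hydrogen transfer across four centres should be costly compared with one across six. It reasoned that a carbon-carbon single bond and a tertiary carbon-hydrogen bond would have to give way in the same event. The forecaster thought that the methyl groups should make H3 easier to remove. It thought that the amino group could feed the developing double bond and that the carbonyl carbon should accept a hydride reasonably well. In the forecaster's view these aids would take something off the barrier but could remove nothing of the penalty of the four-centre arrangement.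

What would the transition state look like? The forecaster reasoned that the step should cost energy overall and that the carbon-carbon bond would be largely broken before the hydrogen had arrived. It therefore expected a late transition state. C7-C9 was expected to be stretched well beyond a single bond, and C9-H3 was expected to be already fairly short.

Now the geometry of the saddle point, beginning with the hydrogen. The optimised structure has a C3-H3 distance of 1.67 Å at the transition state, set against a C3-H3 distance of 1.11 Å at the reactant end of the path. On the receiving side the hydrogen shows a C9-H3 distance of 1.23 Å at the transition state, and the path ends with a C9-H3 distance of 1.12 Å at the product end of the path. For this new bond, the blind forecast of 1.45 Å for C9-H3 at the transition state came out 0.22 Å too long.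

Next the bond between C7 and the aldehyde carbon. The path starts from a C7-C9 distance of 1.51 Å at the reactant end of the path, and the saddle point shows a C7-C9 distance of 1.70 Å at the transition state. The forecast of 2.15 Å for C7-C9 came out 0.45 Å too long.

How far has each bond come? A word on terms is needed here: by bond order is meant the Wiberg bond order in the IAO basis, by charge the IAO charge, at B3LYP-D3(BJ)/def2-SVP. In the calculation, C3-H3 stands at 77% of its change in bond order at the transition state, and C9-H3 stands at 71% of its change in bond order. For the carbon-carbon bond, C7-C9 stands at 29% of its change in bond order. As to sequence, along the path C9-H3 changes before C7-C9, and along the path C3-H3 changes before C7-C9. The forecast that the carbon-carbon bond would be largely broken before the hydrogen had arrived therefore does not hold. The bond that becomes the double bond of the enamine has a bond order of 1.08 for C7-C3 at the transition state. Over the whole set, the three forming and breaking bonds have made 59% of their change in bond order on average. On the position of the saddle point along the path, the blind forecast that the transition state would be late does not hold: this is a central transition state.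

What remains is the height of the climb. As a convention, energies are given in electronic energy at ωB97M-V/def2-TZVP//B3LYP-D3(BJ)/def2-SVP in the gas phase, unless something else is named, and a barrier is counted from the minimum at the reactant end of the path. The two ends of the path are separated by a reaction energy of 22.0 kcal/mol in electronic energy between the minima at the two ends of the path at ωB97M-V/def2-TZVP//B3LYP-D3(BJ)/def2-SVP in the gas phase. The calculation finds a barrier of 66.9 kcal/mol in electronic energy above the minimum at the reactant end of the path at ωB97M-V/def2-TZVP//B3LYP-D3(BJ)/def2-SVP in the gas phase. Against that value, the blind forecast of 70.0 kcal/mol for the barrier in electronic energy above the minimum at the reactant end of the path at ωB97M-V/def2-TZVP//B3LYP-D3(BJ)/def2-SVP in the gas phase came out 3.1 kcal/mol too high.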